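`CO[C:1]1=[CH:3][C:4](=O)[C@@H:5]1C(C)C`

Note to self: read the drawing first, then the energies. The reactant holds a four-membered ring. C1 bears a methoxy group and a double bond to C3, which bears one hydrogen. C4 is the carbonyl carbon. C5 bears the isopropyl group and one hydrogen, and it is joined to both C1 and C4.

The step as drawn: `CO[C:1]1=[CH:3][C:4](=O)[C@@H:5]1C(C)C>>CO/[C:1]([CH:3]=[C:4]=O)=[CH:5]/C(C)C`.

Reading the two sides against each other, C4-C5 breaks, C4-C3 rises to a double bond, C1-C5 rises to a double bond, and C3-C1 drops to a single bond. C4 keeps its oxygen and ends with two double bonds.

As drawn, from left to right, this step is an electrocyclic ring opening of a cyclobutenone to a vinylketene.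

The forecaster reasoned that the methoxy group on C1 would donate into the forming conjugated system. That donation should steady both the transition state and the product, and it should bring the barrier somewhat below that of a bare cyclobutenone. The forecaster argued that opening the four-membered ring should release energy. The forecaster mistakenly counted the carbonyl as lost, though it survives in the ketene, and judged that losing it and one ring bond should pay back part of that release. The reaction energy should then sit close to neutral, on the slightly positive side.

Barriers are counted from the reactant at its lowest located minimum; unless something else is named they are given in electronic energy, in the gas phase, at ωB97M-V/def2-TZVP//B3LYP-D3(BJ)/def2-SVP.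

The calculation gives this opening a 30.9 kcal/mol barrier in electronic energy above the reactant at its lowest located minimum at ωB97M-V/def2-TZVP//B3LYP-D3(BJ)/def2-SVP in the gas phase. On the climb, the blind forecast of 27.0 kcal/mol for the barrier in electronic energy above the reactant at its lowest located minimum at ωB97M-V/def2-TZVP//B3LYP-D3(BJ)/def2-SVP in the gas phase lies 3.9 kcal/mol under the calculated value.

A second zero is available, and from it the saddle point carries a 30.9 kcal/mol barrier in electronic energy above the minimum at the reactant end of the path at ωB97M-V/def2-TZVP//B3LYP-D3(BJ)/def2-SVP in the gas phase.

Next comes the level of theory. With the saddle point and the minima on both sides kept as optimised at B3LYP-D3(BJ)/def2-SVP, the barrier in electronic energy above the reactant at its lowest located minimum in the gas phase comes to 28.1 kcal/mol at B3LYP-D3(BJ)/def2-SVP, 27.7 kcal/mol at B3LYP-D3(BJ)/6-31G(d), 30.7 kcal/mol at M06-2X/6-311+G(d,p), 31.8 kcal/mol at M06-2X/6-31G(d) and 30.9 kcal/mol at ωB97M-V/def2-TZVP. Keeping the functional, in electronic energy in the gas phase, the change from B3LYP-D3(BJ)/def2-SVP to B3LYP-D3(BJ)/6-31G(d)//B3LYP-D3(BJ)/def2-SVP moves the barrier, counted from the reactant at its lowest located minimum, by 0.4 kcal/mol, which counts as about the same. Switching functional, in electronic energy in the gas phase, the change from B3LYP-D3(BJ)/def2-SVP to M06-2X/6-311+G(d,p)//B3LYP-D3(BJ)/def2-SVP raises the barrier, counted from the reactant at its lowest located minimum, by 2.6 kcal/mol. Likewise, in electronic energy in the gas phase, the change from B3LYP-D3(BJ)/def2-SVP to M06-2X/6-31G(d)//B3LYP-D3(BJ)/def2-SVP raises the barrier, counted from the reactant at its lowest located minimum, by 3.7 kcal/mol.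

Last, where the step leads. The opening ends with a reaction energy in electronic energy between the minima at the two ends of the path at ωB97M-V/def2-TZVP//B3LYP-D3(BJ)/def2-SVP in the gas phase that comes to 10.7 kcal/mol. It also carries a reaction energy in electronic energy between the minima at the two ends of the path at B3LYP-D3(BJ)/def2-SVP in the gas phase that comes to 9.5 kcal/mol. The step has a reaction energy in electronic energy between the separate, relaxed molecules of the two sides at ωB97M-V/def2-TZVP//B3LYP-D3(BJ)/def2-SVP in the gas phase that comes to 5.3 kcal/mol. The blind forecast of 3.0 kcal/mol for the reaction energy in electronic energy between the separate, relaxed molecules of the two sides at ωB97M-V/def2-TZVP//B3LYP-D3(BJ)/def2-SVP in the gas phase lies 2.3 kcal/mol under the calculated value.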